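`c1cc([C:1](=[O:5])[CH2:4][B:3]2OCCCO2)co1`

The ketone carbon C1 carries a furan ring and the carbonyl oxygen O5. Next to C1 stands the methylene carbon C4, and C4 carries boron, B3. This boron belongs to a six-membered ring of boron, two oxygens and three carbons. The reaction as drawn is `c1cc([C:1](=[O:5])[CH2:4][B:3]2OCCCO2)co1>>c1cc([C:1]([O:5][B:3]2OCCCO2)=[CH2:4])co1`. As drawn, from left to right, this step is a 1,3-shift of boron from carbon to oxygen in an alpha-boryl ketone. The boron leaves C4 and ends up on O5, so B3-O5 forms and B3-C4 breaks. C4-C1 rises to a double bond, and C1-O5 drops to a single bond. In the product, C1 bears the furan ring, O5 and C4 as a methylene end, while O5 carries the boron ring. The furan ring and the boron ring are drawn alike on both sides.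

The saddle point and the minima on both sides were optimised at B3LYP-D3(BJ)/def2-SVP in the gas phase, and each other level here is a single point on those geometries. How high is the saddle point at the level of the geometry? How far does that height differ on a single point with another basis set, and on one with another functional? Where does the product lie at each level? Unless the sentence names something else, read every energy as electronic energy at B3LYP-D3(BJ)/def2-SVP in the gas phase and every barrier as measured from the reactant at its lowest located minimum.

On the side of the basis set, going from B3LYP-D3(BJ)/def2-SVP to B3LYP-D3(BJ)/6-31G(d)//B3LYP-D3(BJ)/def2-SVP, in electronic energy in the gas phase, moves the barrier, counted from the reactant at its lowest located minimum, by 0.9 kcal/mol: the two values count as about the same. On the side of the functional, going from B3LYP-D3(BJ)/def2-SVP to PBE0-D3(BJ)/def2-SVP//B3LYP-D3(BJ)/def2-SVP, in electronic energy in the gas phase, lowers the barrier, counted from the reactant at its lowest located minimum, by 2.8 kcal/mol. How high, then, is the barrier to moving boron from C4 to O5 at each of the three levels? With the saddle point and the minima on both sides kept as optimised at B3LYP-D3(BJ)/def2-SVP, the barrier in electronic energy above the reactant at its lowest located minimum in the gas phase comes to 26.9 kcal/mol at B3LYP-D3(BJ)/def2-SVP, 27.8 kcal/mol at B3LYP-D3(BJ)/6-31G(d) and 24.1 kcal/mol at PBE0-D3(BJ)/def2-SVP.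

The remaining question concerns the two ends of the step. For the conversion of the ketone into the product with its C4-C1 double bond, the calculation gives a reaction energy that comes to -9.7 kcal/mol between the reactant and the product, each at its lowest located minimum, in electronic energy at B3LYP-D3(BJ)/def2-SVP in the gas phase. The single point with the other basis set delivers a reaction energy that comes to -8.2 kcal/mol between the reactant and the product, each at its lowest located minimum, in electronic energy at B3LYP-D3(BJ)/6-31G(d)//B3LYP-D3(BJ)/def2-SVP in the gas phase. The single point with the other functional delivers a reaction energy that comes to -8.2 kcal/mol between the reactant and the product, each at its lowest located minimum, in electronic energy at PBE0-D3(BJ)/def2-SVP//B3LYP-D3(BJ)/def2-SVP in the gas phase.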